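`C/[CH:9]=[C:7](\[NH2:4])[C:8]1(O)OO1`

Let us start with the bonds. C8-C9 forms and C8-C7 breaks, and that is all the making and breaking there is. Look at the reactant, `C/[CH:9]=[C:7](\[NH2:4])[C:8]1(O)OO1`. C8 is the ring carbon that carries the hydroxyl group and the two ring oxygens, and it is attached to C7, the alkene carbon that also bears the amino nitrogen N4. What happens to C8? It leaves C7 and lands on the neighbouring alkene carbon C9, the one with the methyl group. You get `C[CH:9]([C-:7]=[NH2+:4])[C:8]1(O)OO1`, drawn with a negative formal charge on C7 and a positive one on N4. In the drawing C7-C9 drops to a single bond, and C7-N4 rises to a double bond.

Which atoms are tied up at the saddle point? C7, C8 and C9 form a ring of three there, while N4 stays outside the ring, joined to C7.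

Now you can put the questions. How high is the barrier for moving C8 across? What does the product cost against the reactant? And how does each number read when other levels are applied to the same stationary points? Before any energy you need the convention: the level is B3LYP-D3(BJ)/def2-SVP in the gas phase and the energies are given in electronic energy, unless something else is named; a barrier is counted from the minimum at the reactant end of the path.

Take the geometry's own level as the starting point. For the climb to the saddle point the calculation finds a barrier of 74.4 kcal/mol in electronic energy above the minimum at the reactant end of the path at B3LYP-D3(BJ)/def2-SVP in the gas phase. The product end comes with a reaction energy of 35.4 kcal/mol in electronic energy between the minima at the two ends of the path at B3LYP-D3(BJ)/def2-SVP in the gas phase.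

Next, single points on those optimised structures. The level nearest in name yields a barrier of 74.8 kcal/mol in electronic energy above the minimum at the reactant end of the path at B3LYP/def2-SVP//B3LYP-D3(BJ)/def2-SVP in the gas phase. What is the shift? Here going from B3LYP-D3(BJ)/def2-SVP to B3LYP/def2-SVP//B3LYP-D3(BJ)/def2-SVP, in electronic energy in the gas phase, moves the barrier, counted from the minimum at the reactant end of the path, by 0.4 kcal/mol, which counts as about the same. For the product end you have a reaction energy of 35.9 kcal/mol in electronic energy between the minima at the two ends of the path at B3LYP/def2-SVP//B3LYP-D3(BJ)/def2-SVP in the gas phase.

Then comes the remaining level, again as single points. It returns a barrier of 73.6 kcal/mol in electronic energy above the minimum at the reactant end of the path at ωB97M-V/def2-TZVP//B3LYP-D3(BJ)/def2-SVP in the gas phase, and beside it a reaction energy of 32.5 kcal/mol in electronic energy between the minima at the two ends of the path at ωB97M-V/def2-TZVP//B3LYP-D3(BJ)/def2-SVP in the gas phase. And the shift this time? Computed against the geometry's own level, going from B3LYP-D3(BJ)/def2-SVP to ωB97M-V/def2-TZVP//B3LYP-D3(BJ)/def2-SVP, in electronic energy in the gas phase, moves the barrier, counted from the minimum at the reactant end of the path, by 0.8 kcal/mol, which counts as about the same.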